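`[H]/[N:2]=[CH:7]/C.C[CH:6]1O[CH:4]1[OH:9]`

The forecaster's first thought, as I retell it: the forecaster pictured a six-atom cyclic array of H9, O9, C4, C6, C7 and N2, a group transfer of the ene family. I keep that in mind and read the structures myself.

One molecule is a three-membered ring of two carbons and one oxygen. C4 carries the hydroxyl group, O9 with H9 on it. C6 carries a methyl group. The other molecule is an imine, N2 doubly bonded to C7, with a methyl group on C7. To fix the names, partner A is `C[CH:6]1O[CH:4]1[OH:9]`, which bears H9, C4, C6 and O9, and partner B is `[H]/[N:2]=[CH:7]/C`, which bears N2 and C7.

What has to happen? C4-C6 breaks. O9-H9 breaks. C6-C7 forms. H9-N2 forms. In the drawn product C4-O9 rises to a double bond and C7-N2 drops to a single bond. The old ring oxygen stays between C4 and C6, so C4 ends as a formate carbon and C7 bears an amino group. I commit to that bookkeeping and move on.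

Now the forecast. The forecaster reasoned that cleaving a carbon-carbon sigma bond within one cyclic event should be costly. It reasoned that opening the small ring would help, and that the new carbonyl and the new carbon-carbon bond would help too. The forecaster thought that nothing in the structures would spread the developing charge on C6, and it thought the methyl group there would give only mild support. The forecaster judged the imine carbon to be a mild electrophile. The barrier was therefore expected to be high.

On geometry, the forecaster argued that bond breaking should rule the energetics. It expected C4-C6 to be stretched beyond a normal single bond at the saddle point. The hydrogen was expected to sit about midway between O9 and N2. The forecaster reasoned that the proton would be moving because O9 should be turning into a carbonyl oxygen. Overall the transition state was expected to be central on the path.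

That is the forecast. I turn to the calculation, geometry before energy.

I start with the ring bond. In the starting complex the optimised structure has a C4-C6 distance of 1.47 Å at the reactant end of the path. At the saddle point I find a C4-C6 distance of 1.70 Å at the transition state. For this bond, the forecast of 2.10 Å for C4-C6 was 0.40 Å too long.

Next the hydrogen. It starts from an O9-H9 distance of 0.99 Å at the reactant end of the path. The saddle point shows an O9-H9 distance of 1.62 Å at the transition state and an H9-N2 distance of 1.08 Å. The forecast of 1.35 Å for H9-N2 was 0.27 Å too long. The finished N-H bond has an H9-N2 distance of 1.02 Å at the product end of the path.

The new carbon-carbon contact is the remaining distance. The computed structure has a C6-C7 distance of 2.52 Å at the transition state, against a C6-C7 distance of 1.55 Å at the product end of the path.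

Lengths are one measure. I want a second one, and a convention for it: by bond order is meant the Wiberg bond order in the IAO basis, by charge the IAO charge, at B3LYP-D3(BJ)/def2-SVP. For the hydrogen transfer, O9-H9 has covered 79% of the way to its product bond order at the transition state, and H9-N2 has covered 75% of the way to its product bond order. For the carbon skeleton, C4-C6 has covered 37% of the way to its product bond order, and C6-C7 has covered 22% of the way to its product bond order. As for the sequence, along the path O9-H9 and H9-N2 change together. Also, along the path C4-C6 lags behind O9-H9, and along the path H9-N2 changes before C6-C7. Still, the path runs in one stage. The two bonds that only change order stand at a bond order of 1.41 for C4-O9 at the transition state and a bond order of 1.51 for C7-N2. I also note a synchronicity of 0.70 at the transition state.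

Where does the saddle point sit along the way? On average the four forming and breaking bonds stand at 53% of their change in bond order at the transition state. On its position, the blind forecast that the transition state would be central holds: this is a central transition state.

Does charge move between the molecules? In the calculation partner A has taken up 0.21 e of charge at the transition state.

Now the energies, and the convention comes with them: the level is ωB97M-V/def2-TZVP//B3LYP-D3(BJ)/def2-SVP in the gas phase and the energies are given in electronic energy, unless something else is named; a barrier is counted from the complex of the two partners. Across the whole step the calculation gives a -30.1 kcal/mol reaction energy in electronic energy between the minima at the two ends of the path at ωB97M-V/def2-TZVP//B3LYP-D3(BJ)/def2-SVP in the gas phase. How high is the climb? It comes out as a 44.5 kcal/mol barrier in electronic energy above the complex of the two partners at ωB97M-V/def2-TZVP//B3LYP-D3(BJ)/def2-SVP in the gas phase. Set against that number, the blind forecast of 42.0 kcal/mol for the barrier in electronic energy above the complex of the two partners at ωB97M-V/def2-TZVP//B3LYP-D3(BJ)/def2-SVP in the gas phase was 2.5 kcal/mol too low.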